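Start with what the forecaster could see, and what it could not. It had the structures, the two bonds that change, the level, the medium and the question; it had no number of the calculation. You get the same view of the structures now: `c12[c:7](nc(-c3ccncc3)nc2sc2c1CCCCCC2)[Cl:8].[n-:3]1cccc1>>[Cl-:8].n1c(nc2sc3CCCCCCc3c2[c:7]1-[n:3]1cccc1)-c1ccncc1`. As drawn, the step is an attack of an anionic nucleophile on an aromatic carbon that bears a halogen.

Read the drawing with me. In the substrate, C7 bears Cl8 and lies in a six-membered ring with two ring nitrogens. A pyridine ring is bonded to the carbon between those nitrogens. The pyrrolide carries its negative charge on N3. Between the two sides, C7-N3 forms and Cl8-C7 breaks.

What can you reason from that alone? The forecaster reasoned that C7 was strongly activated. It argued that negative charge from the attack could spread onto both ring nitrogens. It thought chloride a very good leaving group. It judged pyrrolide a fairly weak nucleophile because its charge was spread over its ring. It assumed that the fused thiophene and its saturated ring would raise the barrier slightly. The forecaster judged that these points would set the barrier.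

And the two bonds? The forecaster thought that forming the carbon-nitrogen bond would be the main cost. It expected that bond to be well formed at the saddle point. It expected the carbon-chlorine bond to be stretched there.

Now to the calculation. The zero is the two partners' complex, in gas-phase free energy (1 atm, 298 K, Grimme's treatment of low modes), if nothing else is said. Geometries and energies rest on the neural network potential OrbMol v2.

How high does the barrier lie, then? The calculation yields a 6.2 kcal/mol barrier. The blind forecast of 11.0 kcal/mol for the barrier proved 4.8 kcal/mol too high. The step as a whole comes with a -35.0 kcal/mol reaction energy, between the two end minima, the products staying together as one complex. One starting conformer underlies the barrier.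

Next, the saddle point itself. Wiberg bond orders and charges are those of GFN2-xTB. The pyrrolide has given up charge at the saddle point, and the substrate has taken up charge at the saddle point.

How far apart are C7 and N3? In the product you find C7-N3 of length 1.42 Å at the end of the path. The saddle point shows a C7-N3 length of 2.21 Å at the saddle. The forecast of 1.90 Å for C7-N3 came out 0.31 Å too short. The same structure carries C7-N3 with a bond order of 0.29.

Now the bond to chlorine. The saddle point has Cl8-C7 with a bond order of 0.92. In the reactant you find Cl8-C7 measuring 1.73 Å at the start of the path, and the saddle point shows a Cl8-C7 length of 1.76 Å at the saddle. The forecast of 2.00 Å for Cl8-C7 was 0.24 Å too long. The potential mimics ωB97M-V with def2-TZVPD. One shift fitted to DFT on related steps lowered the energy of the saddle point by three tenths of a kcal/mol.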